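Begin with what the forecaster could see: two drawn structures, the list of bonds that change, the level and the medium. What could it not see? Any number from the calculation. Here is the step as it lay in front of the forecaster, and now in front of you: `O[C@H]1C[C@@]2(C)C[C@@H]([C@H](C(=C)C)C[C@@]2([C:1]([O:2][CH2:8][CH:5]=[CH2:6])=[CH2:4])C1)O>>[O:2]=[C:1]([C@]12[C@](C)(C[C@H](O)[C@H](C(C)=C)C1)C[C@H](O)C2)[CH2:4][CH2:6][CH:5]=[CH2:8]`

Read left to right, the step is the Claisen rearrangement of an allyl enol ether.

Read the labels with me. In the reactant you can trace a chain of six atoms: C4 is doubly bonded to C1, C1 is joined to O2, O2 to C8, C8 to C5, and C5 is doubly bonded to C6. C1 also carries a ring carbon that bears no hydrogen. What changes in the drawing? C6-C4 forms and joins the two ends of that chain, while C8-O2 breaks. In the product, O2-C1 has risen to a double bond and C1-C4 has dropped to a single bond. At the other end of the chain, C5-C8 has risen to a double bond and C6-C5 has dropped to a single bond.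

What would you do with that and no computer? The forecaster reasoned from the parent reaction. It reasoned that the reacting atoms were nearly those of the unsubstituted parent. The forecaster judged the substituent on C1 to be the one real change. An alkyl donor there should stabilise the polarised transition state somewhat. The remote hydroxyl and isopropenyl groups should have little effect in the gas phase. The forecaster therefore expected a barrier somewhat below that of the parent. It reasoned that the donor at C1 would slightly favour dissociative character. The carbon-oxygen bond should be clearly stretched at the saddle point, and the forming carbon-carbon bond should remain long.

Now for the calculation. The source of the coordinates and energies is the neural network potential OrbMol v2. Gas-phase electronic energy is meant, measured from the minimum at the start of the path.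

How high is the step? The computation finds a barrier of 31.0 kcal/mol. The blind guess of 27.0 kcal/mol for the barrier lies 4.0 kcal/mol under the calculated value. The path started from one initial conformer.

And the product side? Next comes a reaction energy of -19.8 kcal/mol, from one end of the path to the other.

Turn now to the geometry, and take the bond that breaks. The optimised reactant has a C8-O2 separation of 1.43 Å at the path's start, and the saddle point has a C8-O2 distance of 1.89 Å in the transition state. The guess of 1.95 Å for C8-O2 is 0.06 Å longer than the calculated value.

How far has each bond changed in that one picture? Bond orders are Wiberg values, computed with GFN2-xTB. For the breaking bond you read a bond order of 0.47 for C8-O2 at the transition state. Around C1, the saddle point carries a bond order of 1.50 for C1-C4 and a bond order of 1.33 for O2-C1. Around C5, you find a bond order of 1.35 for C5-C8 and a bond order of 1.57 for C6-C5.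

That leaves the new carbon-carbon bond. The product has C6-C4 at 1.54 Å at the path's end. The saddle point shows a bond order of 0.32 for C6-C4 at the transition state and C6-C4 at 2.25 Å at the saddle. The guess of 2.30 Å for C6-C4 is 0.05 Å longer than the calculated value. The potential approximates ωB97M-V/def2-TZVPD. The energy of the saddle point was lowered by three tenths of a kcal/mol, a correction fitted to DFT on related steps. The drawing leaves out a hydrogen bond from a hydroxyl hydrogen to O2, present at all three points.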